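Take a look at the two structures with me. In `Fc1ccc([C:3]#[N+:5][CH2-:8])cc1` you find a fluorophenyl ring on C3, and C3 is bonded to N5, which carries a formal positive charge. N5 in turn holds C8, a methylene end with a formal negative charge. In `COC(=O)OC[C:7]#[CH:9]` the reacting atoms are C7 and C9, joined by a triple bond. C9 is the terminal carbon and bears one hydrogen. C7 bears a methylene group, and that methylene is tied through oxygen to a methyl carbonate group. So you have C3 and C8 at the two ends of a three-atom chain, and C7 and C9 as neighbours in the other molecule.

Now write the step out: `Fc1ccc([C:3]#[N+:5][CH2-:8])cc1.COC(=O)OC[C:7]#[CH:9]>>COC(=O)OC[C:7]1=[CH:9][CH2:8][N:5]=[C:3]1c1ccc(F)cc1`. Compare the two sides of the arrow. Two bonds form, C3-C7 and C8-C9. The product as drawn holds a five-membered ring with one nitrogen in it. C7-C9 and C3-N5, drawn triple on the left, are drawn double on the right. The fluorophenyl ring stays on C3, and the carbonate side chain stays on C7. What kind of step is this? As drawn, from left to right, this step is a 1,3-dipolar cycloaddition of a nitrile ylide to an alkyne.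

You need two conventions for the numbers ahead. For this path, unless something else is named, an energy here is an electronic energy at B3LYP-D3(BJ)/def2-SVP in the gas phase, and a barrier is counted from the complex of the two partners. Also, bond orders are Wiberg bond orders in the IAO basis and charges are IAO charges. Along the path the bonds change in one stage.

Where does the transition state lie? The transition state lies at 26% of the stretch of the path in which the bonds change. Look at C3-C7 and C8-C9 at that point. 26% into the stretch of the path in which the bonds change, the electronic energy at B3LYP-D3(BJ)/def2-SVP in the gas phase stands at 6.9 kcal/mol above the complex of the two partners; C3-C7 is 2.52 Å long (bond order 0.19), C8-C9 is 2.41 Å long (0.22). How high is the barrier? The calculation finds a 6.9 kcal/mol barrier in electronic energy above the complex of the two partners at B3LYP-D3(BJ)/def2-SVP in the gas phase, next to an 8.8 kcal/mol barrier in electronic energy above the complex of the two partners at ωB97M-V/def2-TZVP//B3LYP-D3(BJ)/def2-SVP in the gas phase. And how far have the two forming bonds come at the transition state? The two forming bonds have made 19% of their change in bond order at the transition state, on average: by that measure (under 40% early, over 60% late) it is early; where it lies on the way, in per cent of the stretch, is another measure.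

Now go on along the path and read C3-C7 and C8-C9 once more. 98% into the stretch of the path in which the bonds change, the electronic energy at B3LYP-D3(BJ)/def2-SVP in the gas phase stands at 65.5 kcal/mol below the complex of the two partners; C3-C7 is 1.69 Å long (bond order 0.96), C8-C9 is 1.51 Å long (1.01). At 98% of that stretch the path is not yet at its end: the energy there lies 23.9 kcal/mol above the minimum at the product end of the path. The step as computed has a reaction energy of -89.4 kcal/mol in electronic energy between the minima at the two ends of the path at B3LYP-D3(BJ)/def2-SVP in the gas phase.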